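The question is which bonds change in the step `c1ccc([C:4]2=[C:10](C3CCC3)[C:1](=[O:3])[C:5](=[O:7])[O:2]2)cc1>>[O+:7]#[C-:5].c1ccc([C:4](=[O:2])[C:10](C2CCC2)=[C:1]=[O:3])cc1` and how high its barrier is. Two bonds have to break, O2-C5 and C5-C1, and none forms. Both of them end at C5, the ring carbon that carries O7. The reactant is a five-membered ring of O2, C4, C10, C1 and C5. C4 bears the phenyl group and C10 the cyclobutyl group, and C4 and C10 are joined by the double bond of the ring. C1 and C5 are neighbouring carbonyl carbons, C1 with O3 and C5 with O7, and O2 links C5 back to C4. Cutting O2-C5 and C5-C1 takes C5 and O7 out of the ring as one unit, and that unit is carbon monoxide, `[C-:5]#[O+:7]`. What stays behind is an open chain of the atoms O2, C4, C10, C1 and O3, drawn as `c1ccc([C:4](=[O:2])[C:10](C2CCC2)=[C:1]=[O:3])cc1`. In that chain O2-C4 rises to a double bond, and O2 is now the oxygen of a phenyl ketone. C10-C4 drops to a single bond. C1-C10 rises to a double bond. C1 then carries two double bonds, to C10 and to O3: the chain end is a ketene. C5-O7 is drawn double in the ring and triple in carbon monoxide. C5 has three neighbours in the ring compound, C1, O2 and O7, and only O7 in carbon monoxide. O2 has two neighbours in the ring, C4 and C5, and C4 alone in the chain. The phenyl and cyclobutyl groups stay on C4 and C10. One reactant gives two products, and no other reagent is drawn. What remains to be asked of the calculation is the height of the barrier on the way from the ring to these two products.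

No structure was relaxed in a solvent: each number there rests on single points at the gas-phase geometries and is set against the gas phase; energies are electronic, at B3LYP-D3(BJ)/def2-SVP, the barrier counted from the minimum at the reactant end of the path; 0.5 kcal/mol or less counts as about the same. The calculation finds a barrier of 34.2 kcal/mol in the gas phase. With the conductor-like model, acetonitrile raises the barrier by 2.9 kcal/mol; toluene raises it by 1.6 kcal/mol. With SMD, acetonitrile raises the barrier by 4.1 kcal/mol; toluene raises it by 2.7 kcal/mol. For acetonitrile SMD leaves the barrier 1.2 kcal/mol above the conductor-like model's, the larger of the two gaps between the models. By charge is meant the IAO charge. The labelled atoms are the ring atoms O2, C4, C10, C1 and C5 with the carbonyl oxygens O3 on C1 and O7 on C5; at them O2-C5 and C5-C1 break, and O2-C4, C5-O7, C1-C10 and C10-C4 change their order as drawn. Signs aside, the labelled atoms bear about as much charge at the transition state as at the reactant end of the path. Of every 100 steps computed alike whose labelled atoms bear about as much charge, signs aside, at the transition state, acetonitrile in the conductor-like model lowers the barrier in 46, leaves it about the same in 36 and raises it in 18: this step is one of the 18 with the higher barrier; in SMD acetonitrile raises this step's barrier.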